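Read from its structures, `[CH:8]#[N+:3][NH-:4].CNC(=O)[CH:6]=[CH2:2]>>CNC(=O)[C@@H:6]1[NH:4][N:3]=[CH:8][CH2:2]1` carries a single hydrogen on each end of the chain C8, N3, N4, and a secondary amide group on C6, one of the two alkene carbons. The step drawn here, read from left to right, is a 1,3-dipolar cycloaddition of a nitrile imine to an alkene.

The left-hand molecule, `[CH:8]#[N+:3][NH-:4]`, is the parent nitrile imine, with no carbon substituent on either end. C8 bears one hydrogen and is triply bonded to N3. N3 carries a formal positive charge and a single bond to N4, and N4 carries one hydrogen and a formal negative charge. The right-hand molecule, `[CH2:2]=[CH:6]C(=O)NC`, is the alkene. C2 is its unsubstituted methylene end, with two hydrogens. C6 bears one hydrogen and the carbonyl carbon of the amide group, whose nitrogen bears one hydrogen and one methyl group. The carbonyl oxygen and the amide nitrogen stand outside the reacting atoms, and the amide group is drawn unchanged on both sides.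

Two bonds form, each between one end of the nitrile imine and one alkene carbon. C8-C2 joins the carbon end to the methylene end. N4-C6 joins the nitrogen end to the amide-bearing carbon. The alkene bond C2-C6 drops to a single bond. C8-N3, triple as drawn on the left, is double as drawn on the right. At the saddle point the reacting atoms form a ring of five atoms, and the amide carbonyl group is s-trans to the alkene bond C2-C6.

The product, `CNC(=O)[C@H:6]1[CH2:2][CH:8]=[N:3][NH:4]1`, holds a new five-membered ring of C6, N4, N3, C8 and C2, and it carries no formal charges. C2 is now a ring methylene, and C6 is a stereocentre bearing the amide group, one hydrogen and N4.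

Counted from the separated molecules: electronic energies, gas phase, geometries from B3LYP-D3(BJ)/def2-SVP throughout. At B3LYP/def2-SVP this step's barrier is 9.0 kcal/mol, at B3LYP-D3(BJ)/def2-SVP 2.9 kcal/mol: a move by -6.1 kcal/mol. In its class, 173 steps computed alike, the same change comes to -6.6 kcal/mol in the median and to between -7.9 kcal/mol and -5.7 kcal/mol in eight of ten: this step lies inside that span. For a next step of this class computed alike: add the class's median to the barrier at B3LYP/def2-SVP and allow for 1.3 kcal/mol: so near the sum came to the barrier at B3LYP-D3(BJ)/def2-SVP in eight of ten or more of these steps. On this step itself 9.0 kcal/mol with the median added gives 2.4 kcal/mol, 0.5 kcal/mol from the 2.9 kcal/mol at B3LYP-D3(BJ)/def2-SVP: within that allowance.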